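A: Begin with what the forecaster could see. It had the two drawn structures, `[N:4]#[C:6][c:1]1ncc[nH]1` and `[C-]#[N+]c1ncc[nH]1`, the list of bonds that change, and the level and medium asked for. It had no number from the calculation: no energy, no length, no frequency.

B: And what do the drawings alone say?

A: The cyano group hangs on C1, the ring carbon that lies between the two ring nitrogens, one of which bears a hydrogen. In the product the same two atoms are attached the other way round. So C6-C1 breaks and N4-C1 forms, and the three reacting atoms make a three-membered ring at the transition state. Nothing else in the imidazole ring is redrawn.

B: How did the forecaster get from there to a barrier?

A: The forecaster pictured C1 sliding across the cyano unit through a bridged arrangement. It reasoned that neither the old nor the new bond to C1 would be whole there, so the shift should be costly. It also expected the isocyanide to lie above the nitrile in energy, which should add to the cost. The forecaster thought that the pi system attached to C1 could interact with the cyano group in the bridged arrangement and ease the passage. It expected the ring to steady positive character on C1, while the neighbouring ring nitrogens should work against that.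

B: And the geometry?

A: The forecaster argued that a product lying above the reactant should pull the saddle point toward the isocyanide side. It therefore expected both partial bonds to be long, with N4-C1 the shorter and C6-C1 the longer of the two.

B: Then the geometry of the calculation comes next. Where does C1 stand between its two partners?

A: The calculation gives N4-C1 at 1.82 Å and C6-C1 at 1.57 Å at the transition state. For reference, it starts from C6-C1 at 1.42 Å at the reactant end of the path and ends with N4-C1 at 1.36 Å at the product end of the path.

B: Lengths are one measure. What do the bond orders say?

A: A word on definitions: bond orders are Wiberg bond orders in the IAO basis and charges are IAO charges, at B3LYP-D3(BJ)/def2-SVP. The saddle point shows a bond order of 0.38 for N4-C1 at the transition state and a bond order of 0.78 for C6-C1. The cyano unit itself shows a bond order of 2.40 for N4-C6.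

B: Expressed as progress?

A: By the calculation, the two forming and breaking bonds have made 32% of their change in bond order on average.

B: The forecaster spoke of positive character on C1. What do the charges give?

A: The calculation puts C1 with a charge of 0.14 e at the reactant end of the path, and then C1 with a charge of 0.25 e at the transition state.

B: Is it a true saddle point, and what moves in it?

A: It has a single imaginary frequency of 430i cm-1. In that motion, of the stretching of the two forming and breaking bonds in the imaginary mode, N4-C1 makes up 94%. As for the course, the path has a single stage.

B: Now the energies. Under which convention?

A: For what comes next, the level is ωB97M-V/def2-TZVP//B3LYP-D3(BJ)/def2-SVP in the gas phase and the energies are given in electronic energy, unless something else is named; a barrier is counted from the minimum at the reactant end of the path. The calculation gives a 55.4 kcal/mol barrier in electronic energy above the minimum at the reactant end of the path at ωB97M-V/def2-TZVP//B3LYP-D3(BJ)/def2-SVP in the gas phase.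

B: And the two ends against each other?

A: The calculation gives a reaction energy of 19.3 kcal/mol in electronic energy between the minima at the two ends of the path at ωB97M-V/def2-TZVP//B3LYP-D3(BJ)/def2-SVP in the gas phase.

B: Then take the guesses one at a time. The height?

A: On the height, the blind forecast of 60.0 kcal/mol for the barrier in electronic energy above the minimum at the reactant end of the path at ωB97M-V/def2-TZVP//B3LYP-D3(BJ)/def2-SVP in the gas phase came out 4.6 kcal/mol too high.

B: The place of the saddle point along the path?

A: On that, the blind forecast that the transition state would be late does not hold: the saddle point is early.

B: The forming bond?

A: Here the blind forecast of 1.80 Å for N4-C1 at the transition state came out 0.02 Å too short, which counts as a hit.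

B: And the breaking bond?

A: There the forecast of 1.84 Å for C6-C1 came out 0.27 Å too long.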